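`C/[N+:7]([CH2-:5])=[CH:4]\C#N.C[Se][CH:2]=[CH2:6]`

Two carbon-carbon bonds have to be made in this cycloaddition: C4-C2 forms, and C5-C6 forms. No sigma bond of either partner is cleaved. The whole change, with labels on the reacting atoms, is `C/[N+:7]([CH2-:5])=[CH:4]\C#N.C[Se][CH:2]=[CH2:6]>>C[Se][C@@H:2]1[C@@H:4](C#N)[N:7](C)[CH2:5][CH2:6]1`.

The first partner, `C/[N+:7]([CH2-:5])=[CH:4]\C#N`, is drawn with a formal positive charge on N7 and a formal negative charge on the methylene carbon C5. N7 carries a methyl group and is joined to C4, which bears the cyano group. The second partner, `C[Se][CH:2]=[CH2:6]`, is a vinyl selenide: C2 holds the methylselanyl group, and C6 is the unsubstituted methylene end. In the product, `C[Se][C@@H:2]1[C@@H:4](C#N)[N:7](C)[CH2:5][CH2:6]1`, these atoms make up a five-membered ring in which the carbon with the selenium substituent and the carbon with the cyano group are neighbours. As drawn, C2-C6 and C4-N7 each drop to a single bond. The path discussed is the exo one.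

The drawn structures leave several things open. How high is the barrier? Where in the course of the bond changes does the transition state lie? Do the bonds change in one stage, or is there a halt on the way? And how long are the two forming bonds at given points between the reactant end and the product end?

Some conventions are needed for what comes next. For the bonds, the charges are IAO charges and the bond orders are of Wiberg's kind, in the IAO basis. For the energies, the level is B3LYP-D3(BJ)/def2-SVP in the gas phase and the energies are given in electronic energy, unless something else is named; a barrier is counted from the complex of the two partners.

The place to look on the reactant side of the summit is the pair of contacts between the two molecules, one at each end of the alkene. In the calculation, 25% into the stretch of the path in which the bonds change, the electronic energy at B3LYP-D3(BJ)/def2-SVP in the gas phase stands at 3.7 kcal/mol above the complex of the two partners; C4-C2 is 2.65 Å long (bond order 0.17), C5-C6 is 2.36 Å long (0.25).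

The next question is the position of the summit itself, and here the transition state lies at 30% of the stretch of the path in which the bonds change. Correspondingly, judged by how far the bond changes have come, the transition state is early. On the shape of the profile, along the path the bonds change in one stage.

What each new bond does along the path can be stated for each separately. For the bond at the selenium-bearing carbon, C4-C2 reaches half of its change at 58% of the stretch of the path in which the bonds change. For the bond between the two methylene ends, C5-C6 reaches half of its change at 42% of that stretch.

Beyond the summit, the same two contacts are the ones to inspect, now on the product side, where the ring is closing. There, 75% into the stretch of the path in which the bonds change, the electronic energy at B3LYP-D3(BJ)/def2-SVP in the gas phase stands at 19.8 kcal/mol below the complex of the two partners; C4-C2 is 2.16 Å long (bond order 0.64), C5-C6 is 1.64 Å long (0.92).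

There remains the height of the barrier, which has been evaluated in two ways on one and the same geometry. The path's own summit corresponds to a 3.9 kcal/mol barrier in electronic energy above the complex of the two partners at B3LYP-D3(BJ)/def2-SVP in the gas phase. A single-point evaluation of the same structures yields a 5.9 kcal/mol barrier in electronic energy above the complex of the two partners at ωB97M-V/def2-TZVP//B3LYP-D3(BJ)/def2-SVP in the gas phase.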